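A: The forecaster thought of the driving force at its first look at this drawing. Here is the step: `FC(F)(F)[C:4](=[NH:9])[O:3][CH2:7]/[CH:5]=[CH:2]/c1cccnc1>>FC(F)(F)[C:4]([NH:9][C@H:2](c1cccnc1)[CH:5]=[CH2:7])=[O:3]`. As drawn, from left to right, this step is a [3,3]-sigmatropic rearrangement of an allylic imidate to an amide (the Overman type).

B: Read it off the structures for me. What has to change?

A: Six atoms take part: N9, C4, O3, C7, C5 and C2. N9 carries a hydrogen and is double-bonded to C4, which also bears the trifluoromethyl group. O3 links C4 to C7, C7 is joined to C5, and C5 is double-bonded to C2, the carbon that bears the pyridyl ring. N9-C2 forms and O3-C7 breaks. C5-C2 drops to a single bond and C7-C5 rises to a double bond. N9-C4 drops to a single bond, and C4-O3 rises to a double bond.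

B: And what did the forecaster make of that drawing?

A: The forecaster reasoned that an amide replacing an imidate gives a strong driving force. From that driving force the forecaster inferred an early transition state, toward the reactant end of the path. The breaking O3-C7 should be only moderately stretched, and the forming N9-C2 should still be long.

B: What about the barrier? Which groups came into that estimate?

A: The trifluoromethyl group on C4 was thought to make the imidate carbon-nitrogen system readier to accept electrons, and the forecaster expected that to lower the barrier. The pyridyl ring on C2 should conjugate with the alkene and stabilise partial positive character at C2 as N9 approaches. The forecaster concluded that both groups should bring the barrier down.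

B: Now the calculation. What does the saddle point look like?

A: The reacting atoms form a ring of six atoms, a chair. The optimised structure has a single imaginary frequency of 358i cm-1.

B: How do the two ends of the path compare, and how high is the climb between them?

A: What follows is electronic energy at ωB97M-V/def2-TZVP on geometries from B3LYP-D3(BJ)/def2-SVP in the gas phase, with each barrier counted from the minimum at the reactant end of the path, wherever nothing else is named. Computed, the step has a -11.1 kcal/mol reaction energy at ωB97M-V/def2-TZVP//B3LYP-D3(BJ)/def2-SVP in the gas phase, in electronic energy, between the minima at the two ends of the path. The way across costs a 36.0 kcal/mol barrier at ωB97M-V/def2-TZVP//B3LYP-D3(BJ)/def2-SVP in the gas phase, in electronic energy, above the minimum at the reactant end of the path. The blind forecast of 25.0 kcal/mol for the barrier in electronic energy above the minimum at the reactant end of the path at ωB97M-V/def2-TZVP//B3LYP-D3(BJ)/def2-SVP in the gas phase proved 11.0 kcal/mol too low.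

B: Now the bond that forms: how long is N9-C2?

A: The optimised structures have N9-C2 measuring 1.48 Å at the product end of the path and N9-C2 measuring 2.25 Å at the transition state. The forecast of 2.30 Å for N9-C2 proved 0.05 Å too long, which counts as a hit.

B: And O3-C7, the bond that breaks?

A: In the calculation we meet O3-C7 measuring 1.45 Å at the reactant end of the path and O3-C7 measuring 2.08 Å at the transition state. The forecast of 1.92 Å for O3-C7 proved 0.16 Å too short.

B: What of the bonds in between, C4-O3, C7-C5, N9-C4 and C5-C2?

A: Bond orders are Wiberg bond orders in the IAO basis and charges are IAO charges, at B3LYP-D3(BJ)/def2-SVP. The calculation has C4-O3 with a bond order of 1.43 at the transition state, C7-C5 with a bond order of 1.50 and N9-C4 with a bond order of 1.52. Next to them comes C5-C2 with a bond order of 1.41.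

B: What do the charges on O3 and N9 do?

A: The calculation sets O3 with a charge of -0.32 e at the reactant end of the path beside O3 with a charge of -0.44 e at the transition state. It puts N9 with a charge of -0.48 e at the reactant end of the path next to N9 with a charge of -0.47 e at the transition state.

B: Back to the two bonds that form and break. How far have they come, and which one moves ahead?

A: The optimised structure carries N9-C2 with a bond order of 0.27 and O3-C7 with a bond order of 0.30. N9-C2 has made 29% of its change in bond order, and O3-C7 has made 67% of its change in bond order. On average the two forming and breaking bonds stand at 48% of their change in bond order. In the imaginary mode the picture is close at hand too: of the stretching of the two forming and breaking bonds in the imaginary mode, O3-C7 makes up 55%. Comparing the two, at the transition state, N9-C2 is less advanced than O3-C7. As for the sequence, along the path O3-C7 changes before N9-C2. On the course of the path, along the path the bonds change in one stage. The blind forecast that the transition state would be early does not hold: the transition state is central.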